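Start with what sits where. In `FC(F)(F)[C:9]([CH:2]=[C:1]=[O:7])=[O:4]` the trifluoromethyl group hangs on C9, the carbonyl carbon that carries O4, and C2 links C9 to the ketene carbon C1, which carries O7. In `C[C:3]#[CH:5]` the methyl group sits on C3, and C5 is the end of the triple bond with its hydrogen. The step as drawn is `FC(F)(F)[C:9]([CH:2]=[C:1]=[O:7])=[O:4].C[C:3]#[CH:5]>>C[c:3]1[c:1](=[O:7])[cH:2][c:9](C(F)(F)F)[o:4][cH:5]1`. As drawn, from left to right, this step is a [4+2] cycloaddition of an alpha-oxoketene with an alkyne to a 4H-pyran-4-one. Two bonds form, C1-C3 and O4-C5. O4-C9 drops to a single bond, C2-C1 drops to a single bond, C3-C5 drops to a double bond, and C9-C2 rises to a double bond. The ring drawn in `C[c:3]1[cH:5][o:4][c:9](C(F)(F)F)[cH:2][c:1]1=[O:7]` has six atoms. In it O4 stands between C9 and C5, O7 stays on C1 as the ketone, and the methyl group stays on C3.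

Here is what one would expect from these structures alone. The forecaster reasoned that the trifluoromethyl group on C9 would sharpen the electrophilic character of C1. It thought that C3 would be the more electron-rich end of the alkyne (probably a mistake, since in propyne that is the terminal carbon, C5) and would reach C1 first. O4 was mistakenly thought to be a softer nucleophile, though a carbonyl oxygen is a hard one, and the forecaster expected O4-C5 to lag behind C1-C3. The forecaster expected a single stage through one transition state with no intermediate. It guessed that the transition state would sit around the middle of the path. The forecaster argued that an alkyne should be a weaker partner than an alkene or an enol ether, and it expected the trifluoromethyl group to keep the barrier below that of an ordinary all-carbon cycloaddition.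

Now to the calculation. Energies are given in electronic energy at B3LYP-D3(BJ)/def2-SVP in the gas phase, unless something else is named, and a barrier is counted from the complex of the two partners. Throughout, by bond order is meant the Wiberg bond order in the IAO basis.

Watch the atom pairs O4-C5 and C1-C3 on the climb: at 24% of the stretch of the path in which the bonds change the electronic energy at B3LYP-D3(BJ)/def2-SVP in the gas phase is 18.2 kcal/mol above the complex of the two partners, with O4-C5 at 2.29 Å (bond order 0.11), C1-C3 at 2.22 Å (0.22).

Where does the transition state lie? The transition state lies at 34% of the stretch of the path in which the bonds change. On its position, the blind forecast that the transition state would be central does not hold: the two forming bonds have made 25% of their change in bond order at the transition state, on average: by that measure (under 40% early, over 60% late) it is early; where it lies on the way, in per cent of the stretch, is another measure.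

A second level gives a barrier of 26.0 kcal/mol in electronic energy above the complex of the two partners at ωB97M-V/def2-TZVP//B3LYP-D3(BJ)/def2-SVP in the gas phase. The path itself has a barrier of 19.5 kcal/mol in electronic energy above the complex of the two partners at B3LYP-D3(BJ)/def2-SVP in the gas phase. The blind forecast of 21.0 kcal/mol for the barrier in electronic energy above the complex of the two partners at B3LYP-D3(BJ)/def2-SVP in the gas phase lies 1.5 kcal/mol over the calculated value and counts as a hit.

C1-C3 is further along than O4-C5 at the transition state. Over the stretch, C1-C3 is half changed at 46% of the stretch of the path in which the bonds change, and O4-C5 is half changed at 59% of that stretch. As to the sequence, the blind forecast that C1-C3 would change before O4-C5 along the path has the numbers leaning for it: they put C1-C3 ahead, though not by enough on every measure for a firm call. The forecast that the path would run in one stage holds: the path has a single stage.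

Then look again at O4-C5 and C1-C3: at 76% of the stretch of the path in which the bonds change the electronic energy at B3LYP-D3(BJ)/def2-SVP in the gas phase is 10.4 kcal/mol below the complex of the two partners, with O4-C5 at 1.79 Å (bond order 0.76), C1-C3 at 1.59 Å (0.90).

The point at 76% of that stretch is not the path's end: its energy stands 47.4 kcal/mol above the minimum at the product end of the path. The step comes with a -57.8 kcal/mol reaction energy in electronic energy between the minima at the two ends of the path at B3LYP-D3(BJ)/def2-SVP in the gas phase.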